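Two bonds have to be made in `[CH:1]#[N+:5][NH-:3].CC(C)OC[C:7]#[CH:2]>>CC(C)OC[c:7]1[cH:1][n:5][nH:3][cH:2]1`: C1-C7 and N3-C2. On the left stands `[CH:1]#[N+:5][NH-:3]`, in which C1 is triply bonded to N5, and N5, with the positive formal charge, is bonded to N3, which carries a hydrogen and the negative formal charge. Beside it stands `[CH:2]#[C:7]COC(C)C`, whose triple bond joins C7 and C2: C2 carries a hydrogen, and C7 carries the methylene group that leads through the ether oxygen to the isopropyl group.

On the right stands `CC(C)OC[c:7]1[cH:1][n:5][nH:3][cH:2]1`, a five-membered ring of C7, C1, N5, N3 and C2 with that side chain on C7. Three ring atoms, C1, N5 and N3, come from one partner, and two, C7 and C2, from the other. C1, N3 and C2 each carry one hydrogen on both sides of the arrow. The formal charges on N5 and N3 are gone on the right. C1-N5 and C7-C2, both drawn triple on the left, stand as ring bonds on the right, beside N5-N3. Each new bond joins an end of one partner to an end of the other: C1 meets C7, the carbon with the side chain, and N3 meets C2, the carbon with the hydrogen.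

As drawn, from left to right, this step is a 1,3-dipolar cycloaddition of a nitrile imine to an alkyne.

In what comes, unless something else is named, barriers are counted from the complex of the two partners and given in electronic energy, in the gas phase, at B3LYP-D3(BJ)/def2-SVP. Here, bond orders are Wiberg bond orders in the IAO basis. Where does the transition state lie? The transition state is reached at 21% of the stretch of the path in which the bonds change.

How high does that saddle point stand? The climb comes out as an 11.7 kcal/mol barrier above the complex of the two partners, in electronic energy at B3LYP-D3(BJ)/def2-SVP in the gas phase. Beside it stands a 12.2 kcal/mol barrier above the complex of the two partners, in electronic energy at ωB97M-V/def2-TZVP//B3LYP-D3(BJ)/def2-SVP in the gas phase.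

The pairs to look at are C1 with C7 and N3 with C2. At 21% of the stretch of the path in which the bonds change, the electronic energy at B3LYP-D3(BJ)/def2-SVP in the gas phase is 11.7 kcal/mol above the complex of the two partners, with C1-C7 at 2.30 Å (bond order 0.23), N3-C2 at 2.43 Å (0.20).

How far have the two forming bonds moved at the transition state? At the transition state the two forming bonds stand, on average, at 16% of their change in bond order; under 40% counts as early and over 60% as late, so it is early; the per cent of the stretch measures something else, the place on the way. The path runs in one stage.

Now the same two pairs again, C1 with C7 and N3 with C2. At 99% of the stretch of the path in which the bonds change, the electronic energy at B3LYP-D3(BJ)/def2-SVP in the gas phase is 92.4 kcal/mol below the complex of the two partners, with C1-C7 at 1.44 Å (bond order 1.24), N3-C2 at 1.45 Å (1.19).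

From the point at 99% of that stretch the energy has 10.4 kcal/mol yet to fall to the minimum at the product end of the path. The calculation gives a reaction energy that comes to -102.8 kcal/mol between the minima at the two ends of the path, in electronic energy at B3LYP-D3(BJ)/def2-SVP in the gas phase.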